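The phenoxy member is drawn as `c1ccc(O[C@H:5]([CH2:6][CH:4]=[CH2:3])[CH:8]=[CH2:7])cc1>>c1ccc(O/[CH:5]=[CH:8]/[CH2:7][CH2:3][CH:4]=[CH2:6])cc1`, the 4-fluorophenyl member as `Fc1ccc([C@H:5]([CH2:6][CH:4]=[CH2:3])[CH:8]=[CH2:7])cc1>>Fc1ccc(/[CH:5]=[CH:8]/[CH2:7][CH2:3][CH:4]=[CH2:6])cc1`.

One class holds both reactions shown: taken from left to right as drawn, either one is a Cope rearrangement.

A single group separates the two structures: the phenoxy member carries a phenoxy group on C5 where the 4-fluorophenyl member carries a 4-fluorophenyl group. In the phenoxy member an oxygen atom joins C5 to the benzene ring; in the 4-fluorophenyl member a ring carbon is bonded to C5 directly, and the fluorine stands on the ring carbon opposite that one. On each left-hand side stands one open chain in which C5 bears that group and a hydrogen and is bonded to two carbon arms: C6, a methylene carbon joined to C4, with C4 doubly bonded to C3; and C8, doubly bonded to the terminal C7. On each right-hand side stands an open-chain isomer of that molecule. The right-hand side has a C3-C7 bond that the left-hand side lacks, and the C6-C5 bond is gone. C4-C6 rises to a double bond and C5-C8 rises to a double bond; C3-C4 drops to a single bond and C8-C7 drops to a single bond. The changed group sits on C5 on both sides: on an atom whose bonds change, an end of the broken bond on the left-hand side and a doubly bonded carbon on the right-hand side.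

Reaction energies are ranked with their signs, the more negative being the lower, and not ranked at 1.0 kcal/mol or less apart; the structures of reactants and products were optimised once, at B3LYP-D3(BJ)/def2-SVP, and both levels use them; one definition serves both members: right-hand side less left-hand side, taken between the reactant and the product, each at its lowest located minimum; neither the kind of energy nor the medium changes: each number is an electronic reaction energy in the gas phase. Taken at M06-2X/def2-TZVP, the reaction energy is -1.5 kcal/mol in the phenoxy member's case and -4.5 kcal/mol in the 4-fluorophenyl member's: a difference of 3.0 kcal/mol, and the 4-fluorophenyl member lies lower. The phenoxy member's reaction energy at ωB97M-V/def2-TZVP amounts to -1.2 kcal/mol, the 4-fluorophenyl member's to -3.5 kcal/mol; the difference comes to 2.3 kcal/mol, and the lower value belongs to the 4-fluorophenyl member. The difference, the 4-fluorophenyl member's reaction energy less the phenoxy member's, is itself a reaction energy: that of a formal exchange, the 4-fluorophenyl member's reaction run forwards and the phenoxy member's run backwards. The phenoxy member's reaction energy shifts by +0.3 kcal/mol between M06-2X/def2-TZVP and ωB97M-V/def2-TZVP; the 4-fluorophenyl member's shifts by +1.0 kcal/mol; that takes the difference from -3.0 kcal/mol to -2.3 kcal/mol: a change of 0.7 kcal/mol. In this class, where 247 pairs of 191 reactions are counted, this change of level shifts a reaction energy by 0.4 kcal/mol and the difference within a pair by 0.4 kcal/mol, median sizes; in eight pairs out of ten the difference changes by at most 0.7 kcal/mol; a lower member can be named at M06-2X/def2-TZVP in 178 pairs: at ωB97M-V/def2-TZVP the same member is lower in 159, the other in none, and the call is too close in 19; this pair is part of that count. If a further pair from the class is to be judged, carry the difference at M06-2X/def2-TZVP over unchanged; eight times out of ten the difference at ωB97M-V/def2-TZVP lies within 0.7 kcal/mol of that; the ranking is kept in 159 of 178 ranked pairs; single reaction energies are shifted no more than differences in this class: 0.4 kcal/mol against 0.4 kcal/mol in the median; what is measured is the change of level, not the error of either level. In this pair the difference changes by 0.7 kcal/mol, within the rule's 0.7 kcal/mol; at M06-2X/def2-TZVP as at ωB97M-V/def2-TZVP, the lower reaction energy belongs to the 4-fluorophenyl member.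

How often such an estimate holds was counted on some computed cases of the class; for further cases it may hold less often.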